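What changes in this azide-alkyne cycloaddition when the ethoxy group on the alkyne is swapped for a trifluoromethoxy group?

Start with the drawings, and read them atom by atom. The ethoxy reaction is `C=CC[N:7]=[N+:5]=[N-:9].CCOC[C:1]#[CH:2]>>C=CC[n:7]1[n:5][n:9][c:1](COCC)[cH:2]1`, and the trifluoromethoxy reaction is `C=CC[N:7]=[N+:5]=[N-:9].FC(F)(F)OC[C:1]#[CH:2]>>C=CC[n:7]1[n:5][n:9][c:1](COC(F)(F)F)[cH:2]1`. Both use the same azide, `C=CC[N:7]=[N+:5]=[N-:9]`. Its N7 carries a carbon chain that ends in a carbon-carbon double bond, N5 stands in the middle, and N9 stands at the end. The alkyne partner is `[CH:2]#[C:1]COCC` in one reaction and `[CH:2]#[C:1]COC(F)(F)F` in the other. In each alkyne, C2 is the terminal carbon and carries a hydrogen, while C1 carries a methylene group. Two bonds form, N7-C2 and N9-C1, and they close a ring of five atoms.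

Now find the change. The varied group stands on that methylene group, which is itself attached to C1. It therefore sits on neither of the alkyne carbons that gain a bond, nor on an atom of the azide: it is further off. Everything else in the two drawings is identical.

That leaves some open questions. Does a change at this distance reach the barrier? Does it reach the two new bonds? Does it reach the energy of the finished ring?

Take the barrier to begin with. Energies are given in electronic energy at ωB97M-V/def2-TZVP//B3LYP-D3(BJ)/def2-SVP in the gas phase and a barrier is counted from the separated molecules, unless something else is named. For this pair of alkynes, going from the trifluoromethoxy member to the ethoxy member raises the barrier in electronic energy above the separated molecules at ωB97M-V/def2-TZVP//B3LYP-D3(BJ)/def2-SVP in the gas phase by 2.4 kcal/mol, from 16.8 kcal/mol to 19.2 kcal/mol.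

Next, look at the two transition states, where the reacting atoms form a ring of five atoms in each member. Bond orders are Wiberg bond orders in the IAO basis, at B3LYP-D3(BJ)/def2-SVP. The varied group hangs on the C1 side of the alkyne. The bond to ask about is N9-C1, and then N7-C2. Has N9-C1 come further than N7-C2 at either saddle point? N7-C2 and N9-C1 are about equally far along at the transition state of the trifluoromethoxy member, and N7-C2 and N9-C1 are about equally far along at the transition state of the ethoxy member. Now set the two members side by side: the two members are about the same in the mean share of their change in bond order that the two forming bonds have made, the share of its change in bond order that N7-C2 has made, the share of its change in bond order that N9-C1 has made and the synchronicity, all at the transition state.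

Where on the path does each saddle point lie? The transition state is early in both members.

And where does each step end, once the ring is closed? The reaction energy in electronic energy between the separate, relaxed molecules of the two sides at ωB97M-V/def2-TZVP//B3LYP-D3(BJ)/def2-SVP in the gas phase for the trifluoromethoxy member, -78.2 kcal/mol, is lower than that for the ethoxy member, -75.6 kcal/mol.

Last, to judge for yourself how far the effect hangs on the level, note that the barrier in electronic energy above the separated molecules at B3LYP-D3(BJ)/def2-SVP in the gas phase for the trifluoromethoxy member, 10.8 kcal/mol, is lower than that for the ethoxy member, 13.0 kcal/mol.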